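Notes for later. The forecaster could see the structures, the bonds that change, the level and the medium, and it could see no number from the calculation. Here is the step as drawn: `[CH:6]#[N+:4][S-:8].COC(=O)O[CH:9]=[C:2](C)C>>COC(=O)O[C@@H:9]1[CH:6]=[N:4][S:8][C:2]1(C)C`. The step drawn here, read from left to right, is a 1,3-dipolar cycloaddition of a nitrile sulfide to an alkene. Partner A is `[CH:6]#[N+:4][S-:8]`, which bears N4, C6 and S8, and partner B is `COC(=O)O[CH:9]=[C:2](C)C`, which bears C2 and C9.

Reading the drawing first. In partner A, N4 sits in the middle with the formal positive charge, C6 is joined to it on one side, and S8 is joined to it on the other with the formal negative charge. In partner B, C9 bears the methyl carbonate group through oxygen, and C2 bears two methyl groups. Two bonds form, C6-C9 and S8-C2. C9-C2 drops to a single bond, and C6-N4 drops from a triple to a double bond. The product holds a five-membered ring.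

Now the forecast. The forecaster reasoned that C6 would be the electrophilic end of the dipole. C9 was thought to be the alkene carbon that would pair best with it. The forecaster expected C6-C9 to be the organizing event of the step and fairly advanced at the saddle point. The forecaster reasoned that S8-C2 would stay much longer because large, soft sulfur would form long bonds and two methyl groups would shield C2. The forecaster judged the dipole reactive and the alkene activated, so it thought the electronic cost should stay modest. It expected a bimolecular association to pay an entropy penalty in free energy. The approach to C2 should add a further cost. The forecaster concluded that the transition state would be early, with a strongly exergonic closure behind it.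

On to the calculation. The path has a single stage. The optimised saddle point carries a single imaginary frequency of 414i cm-1. Its geometry has a C6-C9 distance of 2.17 Å at the transition state. The forecast of 2.20 Å for C6-C9 was 0.03 Å too long, which counts as a hit. On the sulfur side the optimised structure has an S8-C2 distance of 2.86 Å. The forecast of 2.75 Å for S8-C2 was 0.11 Å too short, which counts as a hit. The path ends with a C6-C9 distance of 1.52 Å at the product end of the path and an S8-C2 distance of 1.88 Å.

Next question: how far have the bonds come? The bond orders are of Wiberg's kind, in the IAO basis and the charges are IAO charges, at B3LYP-D3(BJ)/def2-SVP. The saddle point has a C6-C9 bond order of 0.32 at the transition state and an S8-C2 bond order of 0.23. The two older bonds stand at a C6-N4 bond order of 2.22 and a C9-C2 bond order of 1.53. C6-C9 has made 33% of its change in bond order, and S8-C2 has made 25% of its change in bond order. The two forming bonds have made 29% of their change in bond order on average, with a synchronicity of 0.86 at the transition state. The blind forecast that the transition state would be early holds: the saddle point is early.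

Two more things to keep from the saddle point. Of the stretching of the two forming bonds in the imaginary mode, C6-C9 makes up 83%, and of the stretching of the two forming bonds in the imaginary mode, S8-C2 makes up 17%. Charge moves between the molecules as well: partner B has given up 0.04 e of charge at the transition state, and partner A has taken up 0.04 e of charge at the transition state.

Last comes the height of the climb. Barriers are counted from the separated molecules; unless something else is named they are given in free energy (harmonic, 1 atm), in the gas phase, at ωB97M-V/def2-TZVP//B3LYP-D3(BJ)/def2-SVP. Splitting the electronic cost by molecule is the useful view here. The 15.2 kcal/mol of electronic energy to distort partner A, the 9.5 kcal/mol of electronic energy to distort partner B and the electronic interaction energy of -18.1 kcal/mol between them add up to the barrier of 6.6 kcal/mol in electronic energy above the separated molecules at B3LYP-D3(BJ)/def2-SVP in the gas phase. The electronic distortion energy of partner B at B3LYP-D3(BJ)/def2-SVP in the gas phase, 9.5 kcal/mol, is smaller than that of partner A, 15.2 kcal/mol. The step as a whole carries a -33.3 kcal/mol reaction energy in free energy (harmonic, 1 atm) between the separate, relaxed molecules of the two sides at ωB97M-V/def2-TZVP//B3LYP-D3(BJ)/def2-SVP in the gas phase. Now the free-energy barrier itself. On the geometries optimised at B3LYP-D3(BJ)/def2-SVP, the saddle point's and those of the minima on both sides, the barrier in free energy (harmonic, 1 atm) above the separated molecules in the gas phase comes to 19.3 kcal/mol at B3LYP-D3(BJ)/def2-SVP, 27.4 kcal/mol at B3LYP/6-31G(d), 24.9 kcal/mol at ωB97X-D/6-311+G(d,p), 26.4 kcal/mol at ωB97X-D/def2-TZVP and 24.4 kcal/mol at ωB97M-V/def2-TZVP. The blind forecast of 22.0 kcal/mol for the barrier in free energy (harmonic, 1 atm) above the separated molecules at ωB97M-V/def2-TZVP//B3LYP-D3(BJ)/def2-SVP in the gas phase was 2.4 kcal/mol too low.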